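Which groups sit on and next to the reacting atoms in `C[C:9](=[O:8])[C:7](c1cccnc1)=[C:2](C)[CH3:3]>>C/[C:9]([OH:8])=[C:7](\c1cccnc1)[C:2](C)=[CH2:3]`?

The step drawn here, read from left to right, is a [1,5] sigmatropic shift of hydrogen from a methyl group, cis to the carbonyl group, to the oxygen of an enone or enal, giving a dienol.

What does the reactant bear at each of these atoms? C9 is the carbonyl carbon, double-bonded to O8 and bearing a methyl group. Its neighbour C7 bears a pyridine ring, joined through a ring carbon one atom removed from the ring nitrogen, and is double-bonded to C2. C2 carries two methyl groups. C3 is the carbon of one of them, and H3 is one of the three hydrogens on C3.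

How are the reacting atoms linked? C3, C2, C7, C9 and O8 form an unbranched chain of five atoms, with H3 on one end of that chain in the reactant and on the other end in the product.

Which bonds change? H3-C3 breaks and H3-O8 forms. In the same step, C3-C2 rises to a double bond, C7-C9 rises to a double bond, C2-C7 drops to a single bond, and C9-O8 drops to a single bond.

What is new in the product, `[CH2:3]=[C:2](C)/[C:7](=[C:9](/C)[OH:8])c1cccnc1`? C9 now bears a hydroxyl group, made up of O8 and the former H3, and C3 is a methylene end on C2.

In this class one molecule passes through the saddle point; its barriers here are measured from the reactant at its lowest located minimum, at B3LYP-D3(BJ)/def2-SVP, on that level's own geometries and harmonic frequencies, the gas ideal at 1 atm, 298.15 K. To reach a free energy of activation the electronic barrier is corrected for zero-point energy, for thermal enthalpy and, through minus the temperature times its change, for entropy. In electronic energy the barrier is 26.9 kcal/mol, in free energy 25.3 kcal/mol: this step's correction comes to -1.6 kcal/mol. The median of the corrections over 225 counted steps of this class is -1.6 kcal/mol; between -2.0 kcal/mol and -1.2 kcal/mol lie four of five; the step told here lies inside that range. The class's lesson for a further step: electronic barrier less 1.6 kcal/mol for the barrier in free energy; a margin of 0.4 kcal/mol covered at least four in five counted steps. 26.9 kcal/mol less 1.6 kcal/mol leaves 25.3 kcal/mol; computed: 25.3 kcal/mol; the gap, 0.0 kcal/mol, lies inside the margin.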